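Read from the drawing `C/[N:7]=[C:8](C)/[CH:1]=[C:9](/C)[O:6][C:4](=O)CC#N>>C[N:7](/[C:8](C)=[CH:1]\[C:9](C)=[O:6])[C:4](=O)CC#N`, the reactant carries a cyanoacetyl group on O6, bound through its carbonyl carbon C4, and a methyl group on N7. O6 stands on C9, which bears a methyl group, and N7 is doubly bonded to C8, which bears a methyl group as well; the hydrogen of the chain sits on C1, the carbon between C8 and C9.

The step drawn here, read from left to right, is a 1,5-shift of an acyl group from oxygen to nitrogen.

The reactant `C/[N:7]=[C:8](C)/[CH:1]=[C:9](/C)[O:6][C:4](=O)CC#N` is an open chain in which N7-C8 is drawn double, C8-C1 single, C1-C9 double and C9-O6 single, and of the two heteroatoms of that chain C4 is bound to O6 alone. The product `C[C:9](=[O:6])/[CH:1]=[C:8](/C)[N:7](C)[C:4](=O)CC#N` is also an open chain: its C4 is bound to N7, which now bears the methyl group and the cyanoacetyl group, and O6 is the oxygen of a ketone carbonyl at C9. On the product side the new bond is N7-C4, and O6-C4 is gone. In the chain between N7 and O6, N7-C8 drops to a single bond, C8-C1 rises to a double bond, C1-C9 drops to a single bond and C9-O6 rises to a double bond.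

Each reaction energy is the difference between the reactant and the product, each at its lowest located minimum: what the product side has, less what the reactant side has; geometries, harmonic frequencies and energies are all computed at B3LYP-D3(BJ)/def2-SVP in the gas phase; throughout this class one molecule becomes another. This step's reaction energy is -13.5 kcal/mol in electronic energy and -13.0 kcal/mol with zero-point energy: a correction of +0.5 kcal/mol. Zero-point energy is what vibrations hold even at absolute zero; as many molecules leave as entered, and what changes is how stiff the vibrations are. For the 14,077 computed steps of whatever class in which one molecule becomes another, the largest with 26 non-hydrogen atoms, the correction has a median of 0.0 kcal/mol, and four in five lie between -0.9 kcal/mol and +1.8 kcal/mol; for any such step of a class not counted here the electronic reaction energy stands as the estimate; margin 1.8 kcal/mol. For the 156 steps counted in this class alone the correction has a median of +0.8 kcal/mol and spans +0.3 kcal/mol to +1.3 kcal/mol in four cases of five; this step's own correction lies inside that range. For a further step of the class: add 0.8 kcal/mol to its electronic reaction energy to obtain the one with zero-point energy; margin 0.5 kcal/mol, that range's farthest reach from its median; such a margin covers the correction alone and says nothing of how accurate either reaction energy is. This step by the coarser rule: -13.5 kcal/mol unchanged, against -13.0 kcal/mol from the calculation, a gap of 0.5 kcal/mol, inside that rule's margin of 1.8 kcal/mol. With the class's median instead, -13.5 kcal/mol plus 0.8 kcal/mol makes -12.7 kcal/mol, 0.3 kcal/mol away from the computed -13.0 kcal/mol, inside the class's margin of 0.5 kcal/mol; on this step the class's rule is the closer of the two.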